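In `COC(=O)[C:9](S(C)(=O)=O)=[N+:4]=[N-:7].CO[C:3]#[CH:6]>>COC(=O)[C@:9]1(S(C)(=O)=O)[N:4]=[N:7][CH:6]=[C:3]1OC`, the bonds to be made are C9-C3 and N7-C6, and the bonds to be cut back in order are C9-N4 and C3-C6. The step drawn here, read from left to right, is a 1,3-dipolar cycloaddition of a diazo compound to an alkyne.

The diazo carbon, C9, carries no hydrogen. It bears two groups beyond the diazo unit: a methyl ester, joined through its carbonyl carbon, and a methylsulfonyl group, joined through sulfur. C9 is doubly bonded to N4, which bears the formal positive charge, and N4 is doubly bonded to the terminal N7, which bears the formal negative charge; the molecule as a whole is neutral. In the alkyne, C3 and C6 are joined by a triple bond. C3 bears a methoxy group through its oxygen, and C6 bears a single hydrogen. The two reactants are paired as drawn: C9 binds the methoxy-bearing C3, and the terminal N7 binds the hydrogen-bearing C6. C9-N4 drops to a single bond. C3-C6 drops to a double bond. N4-N7 is drawn as a double bond on both sides of the arrow. No bond is broken outright. At the saddle point the reacting atoms form a ring of five atoms, and the ester's carbonyl group is s-trans to the reacting C9-N4 double bond. The product holds a new five-membered ring, running through C9, N4, N7, C6 and C3, and it carries no formal charges. C9 is now a stereocentre, drawn with one configuration, that bears the ester and sulfonyl groups along with its ring bonds to N4 and C3.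

Barriers from the separated molecules, in electronic energy, in the gas phase, on geometries optimised at B3LYP-D3(BJ)/def2-SVP. This step's barrier reads 22.7 kcal/mol at M06-2X/def2-TZVP and 20.2 kcal/mol at ωB97M-V/def2-TZVP, a move by -2.5 kcal/mol. Over 226 steps of the class, computed alike, that change has a median of -1.9 kcal/mol; its middle eight tenths run from -2.4 kcal/mol to -1.4 kcal/mol: this step lies under the lower end of that span. What to allow for on a next step of this class computed alike: 0.5 kcal/mol around the barrier at M06-2X/def2-TZVP with the class's median added, as in eight of ten or more of these steps. For this step the sum did not come within the allowance: 20.8 kcal/mol, 0.6 kcal/mol from its barrier at ωB97M-V/def2-TZVP.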